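Student: How high is the barrier for splitting this lactone ring into its two fragments, and what does the saddle point look like?

Tutor: Let me begin with what a forecaster thought on seeing only the drawings. The reactant is `O=[C:6]1[O:1][CH2:7][C@@H:3]1O`, a ring of four atoms as drawn, and the products are `[O:1]=[CH2:7]` and `O=[C:6]=[CH:3]O`. Between the two drawings C3-C7 breaks and O1-C6 breaks, while the other two ring bonds, drawn single in the reactant, are drawn double in the products.

The forecaster reasoned that opening the ring would cost the stabilisation of the ester group and would give an energy-rich hydroxyketene. It therefore expected the products to lie well above the reactant. The forecaster assumed that the back reaction would have a barrier of its own, and it reasoned that the forward barrier should be the two contributions added. It thought that the method would trim that figure somewhat, and that the hydroxyl group on C3 would stabilise the developing ketene a little; the latter is probably mistaken, since a hydroxyl group tends to destabilise a ketene.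

For the geometry the forecaster pictured the reverse addition, in which O1 would attack C6 while the carbon-carbon bond would close afterwards. From the reactant's side it expected C3-C7 to be much more stretched at the saddle point, and it expected O1-C6 to be only moderately elongated. The forecaster argued that the hydroxyl group would make C3 more nucleophilic (a mistake, since a hydroxyl group on a double bond pushes π density towards the far carbon, not its own), and that O1 would support positive character developing at C7. Because the step should be uphill and one bond was thought to be close to cleaved, the forecaster concluded that the transition state would be late.

The data set of Grambow, Pattanaik and Green reports no path followed down from this saddle point; it checked that the motion of the imaginary mode fits the bonds that change. The saddle point and the energies at B97-D3/def2-mSVP are the set's: electronic energies in the gas phase, each side as the set optimised it, the molecules of a side together as one complex. Ours, at B3LYP-D3(BJ)/def2-SVP on the set's geometries, are the bond orders (Wiberg, IAO basis), the IAO charges and any energy named at that level.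

Take the carbon-carbon bond to begin with. The optimised structures show a C3-C7 distance of 1.53 Å in the reactant and a C3-C7 distance of 2.50 Å at the transition state. On this distance: the forecast of 2.35 Å for C3-C7 is 0.15 Å shorter than the calculated value and counts as a hit.

Now the acyl carbon-oxygen bond. The calculation finds an O1-C6 distance of 1.38 Å in the reactant and an O1-C6 distance of 1.94 Å at the transition state. The forecast of 1.75 Å for O1-C6 is 0.19 Å shorter than the calculated value.

Lengths are one measure; bond orders are another. In bond order, C3-C7 has made 81% of its change in bond order, and O1-C6 has made 71% of its change in bond order. The two bonds that stay in the fragments appear as C3-C6 with a bond order of 1.43 and C7-O1 with a bond order of 1.62. Averaged over the pair, the two breaking bonds have made 76% of their change in bond order on average. As for where the saddle point stands between the two sides, the blind forecast that the transition state would be late holds: the transition state is late.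

The energies remain. The products come out with a 37.7 kcal/mol reaction energy. For the way back there is an 8.7 kcal/mol reverse barrier above the products' complex. The climb you asked about comes out as a 46.4 kcal/mol barrier above the reactant. Set against that height, the blind forecast of 52.0 kcal/mol for the barrier lies 5.6 kcal/mol over the calculated value.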